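The question is how high the barrier is for `[Br:3][CH2:9]CCC[N:7](C[C@@H](O)COc1ccc(/C=C/c2ccncc2)cc1)C(C)C>>c1cnccc1/C=C/c1ccc(cc1)OC[C@H](O)C[N+:7]1(C(C)C)[CH2:9]CCC1.[Br-:3]` and how long the two changing bonds are at its transition state. At first sight the forecaster reasoned that a neutral reactant would have to become a separating ion pair in the gas phase, with nothing there to stabilise it. The drawing shows a cyclisation in which an amine displaces bromide from its own chain. In the reactant N7 carries an isopropyl group, the four-carbon chain that ends in C9 and Br3, and an arm with a hydroxyl group and an aryl ether. The product holds a five-membered ring with a positively charged nitrogen, and bromide is the second product. N7-C9 forms and C9-Br3 breaks.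

The forecaster judged that the closing ring, bromide as a good leaving group, a primary carbon at C9 and a polarisable trialkyl nitrogen should all ease the barrier. It expected the isopropyl group and the branched arm at N7 to raise the barrier slightly. It reasoned that the large aromatic system would lie too far away to help much. The forecaster assumed that the reactant would be folded, so the entropy penalty should be modest. It argued that few torsions would be frozen, so the free energy barrier should lie close to the electronic one. It concluded that the value should be reasonable for a ring closure in the gas phase. For the geometry, the forecaster reasoned that the gas phase should force C9-Br3 to stretch for the charges to separate. It expected N7-C9 to be fairly short in the tight closing ring.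

Behind both energies and geometries stands a neural network potential named OrbMol v2. With the structures read, barriers count from the reactant-side minimum, in gas-phase free energy (Grimme's treatment of low modes, 1 atm and 298 K). The calculation yields a 23.1 kcal/mol barrier for the ring closure. The blind forecast of 20.5 kcal/mol for the barrier ended up 2.6 kcal/mol too low. Across the step there is a -0.6 kcal/mol reaction energy from the first minimum to the last, with the products together as an ion pair. The barrier comes from one starting conformer.

The bonds come next. Bond orders are of Wiberg's kind, from GFN2-xTB. The optimised structure has an N7-C9 bond order of 0.33 in the transition structure beside a C9-Br3 bond order of 0.55. For the bond that breaks, the calculation places a C9-Br3 distance of 1.95 Å at the path's reactant end beside C9-Br3 of length 2.51 Å at the transition state. The guess of 2.58 Å for C9-Br3 was 0.07 Å too long. For the bond that forms, the computed structures give N7-C9 at 1.54 Å at the path's product end and an N7-C9 distance of 2.06 Å in the transition state. The forecast of 2.08 Å for N7-C9 lay 0.02 Å too long. The potential approximates ωB97M-V with def2-TZVPD.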